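The four-membered ring of `CO[C:5]1=[N:7][C@H:1](Br)[CH2:2]1` carries a methoxy group on C5 and a bromine atom on C1, and these two carbons stand opposite each other, linked on one side through N7 and on the other through C2. C1 also bears one hydrogen and is a stereocentre. C2 is a methylene carbon with two hydrogens. N7 bears no hydrogen, and it is joined to C5 by the one double bond of the ring. The step leads to `CO[C:5](/[N:7]=[CH:1]/Br)=[CH2:2]`. No atom is gained or lost: reactant and product are isomers. C1 and C2 share a bond in the ring and share none in the open chain, so C1-C2 breaks. The other three ring links persist and change their drawn order: C2-C5 rises to a double bond, N7-C1 rises to a double bond, and C5-N7 drops to a single bond. In curved-arrow terms, two electron pairs are relocated around the ring: the pair of the breaking bond ends up between C2 and C5, and the pi pair between C5 and N7 ends up between N7 and C1. The methoxy group stays on C5 and the bromine on C1. The product is thus an open chain running C2, C5, N7, C1, and the two carbons of the broken bond are its termini. The stereocentre is gone: C1 now carries one hydrogen, one bromine and a double bond to N7, and as drawn the bromine stands trans to C5 across that double bond. How high is the barrier to this ring opening?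

Each number in a solvent rests on single points at the gas-phase geometries, in electronic energy at B3LYP-D3(BJ)/def2-SVP, and is set against the gas phase; the barrier is counted from the minimum at the reactant end of the path; up to 0.5 kcal/mol counts as about the same. The calculation finds a barrier of 32.9 kcal/mol in the gas phase. With the conductor-like model, acetonitrile raises the barrier by 1.7 kcal/mol; toluene raises it by 0.9 kcal/mol. With SMD, acetonitrile raises the barrier by 2.7 kcal/mol; toluene raises it by 1.7 kcal/mol. For acetonitrile SMD leaves the barrier 1.0 kcal/mol above the conductor-like model's, the larger of the two gaps between the models. The charges are IAO charges. The labelled atoms are, as drawn, the ring carbons C1, C2 and C5 and the ring nitrogen N7: C1-C2 breaks, C2-C5 and N7-C1 rise to double bonds, and C5-N7 drops to a single bond. At the transition state the labelled atoms bear about as much charge, signs aside, as at the reactant end of the path. In every 100 steps computed alike whose labelled atoms bear about as much charge, signs aside, at the transition state, acetonitrile in the conductor-like model lowers the barrier in 51, raises it in 16 and leaves it about the same in 33: this step belongs to the 16 with the higher barrier; in SMD acetonitrile raises this step's barrier.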